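`COC[CH2:2][CH2:9][Se@@:5](C)=[O:3]>>COC[CH:2]=[CH2:9].C[Se:5][OH:3]`

`CC(=O)N[CH2:2][CH2:9][Se@@:5](C)=[O:3]>>CC(=O)N[CH:2]=[CH2:9].C[Se:5][OH:3]`

The pair shown is made of two reactions of a single class: each time, from left to right as drawn, a selenoxide syn elimination.

The single change between the two structures is the group on C2: methoxymethyl in the methoxymethyl member, acetamido in the acetamido member. The left-hand side of each reaction is one molecule, in which C2 carries H2 and is bonded to C9, and C9 is bonded to Se5; Se5 bears a methyl group and O3. The right-hand side is two molecules: an alkene with C2 and C9 as its doubly bonded carbons, and a selenium compound made up of Se5, its methyl group, O3 and H2. In both members H2-O3 is a new bond, H2-C2 and C9-Se5 are lost, C2-C9 rises to a double bond, and Se5-O3, drawn double on the left-hand side, drops to a single bond. The changed group sits directly on C2 on both sides of each reaction, attached through its nitrogen in the acetamido member and through its methylene carbon in the methoxymethyl member.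

In the solvent model no structure is relaxed again: reactants and products stand as optimised in the gas phase; two reaction energies within 1.0 kcal/mol of each other are too close to call; otherwise the more negative one is named as the lower; the four reaction energies are electronic energies, computed at B3LYP-D3(BJ)/def2-SVP; right-hand side less left-hand side, taken between the separate, relaxed molecules of the two sides: that is either member's reaction energy.

In the gas phase the reaction energy of the methoxymethyl member is 5.2 kcal/mol and that of the acetamido member 0.1 kcal/mol; the two differ by 5.1 kcal/mol, with the acetamido member the lower.

The methoxymethyl member's reaction energy in a conductor-like polarizable continuum model of acetonitrile amounts to 6.3 kcal/mol, the acetamido member's to 0.4 kcal/mol; the difference comes to 5.9 kcal/mol, and the lower value belongs to the acetamido member.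

On paper, the acetamido member's reaction forwards and the methoxymethyl member's backwards add up to an exchange, whose energy is the acetamido member's reaction energy less the methoxymethyl member's.

As the medium changes, the methoxymethyl member's reaction energy shifts by +1.1 kcal/mol, the acetamido member's by +0.3 kcal/mol; the difference reads -5.1 kcal/mol in the gas phase and -5.9 kcal/mol in the conductor-like model of acetonitrile and so changes by 0.8 kcal/mol.

From 71 reactions of this class 67 pairs were formed and counted: signs aside, the median is 1.1 kcal/mol for a reaction energy's shift and 1.1 kcal/mol for a difference's change, and 1.7 kcal/mol bounds the change in eight pairs out of ten; for the 49 pairs that can be ranked in the gas phase, the ranking in the conductor-like model of acetonitrile is the same in 40, reversed in none and too close to call in 9; this pair was itself counted for the class.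

Given a further pair from this class, the difference in the conductor-like model of acetonitrile can be put equal to the one in the gas phase, a rule that is off by 1.7 kcal/mol or less eight times out of ten; the ranking is kept in 40 of 49 ranked pairs; here the difference is no steadier than a single reaction energy, whose median shift is 1.1 kcal/mol against 1.1 kcal/mol; whether the continuum model is right in itself, these counts do not say.

Held against that rule, this pair's difference changes by 0.8 kcal/mol, within the rule's 1.7 kcal/mol; the acetamido member stays the lower member, in the gas phase and in the conductor-like model of acetonitrile.

How often such an estimate holds was counted on some computed cases of the class; for further cases it may hold less often.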